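What a forecaster can see of this step is the drawing, the list of changing bonds, the level and the medium, and the numbers of the calculation stay hidden: `[H]/N=[C:8](N)/[N:2]=[C:1](/C)[O:9]N>>C[C:1]#[N:2].[H]/N=[C:8](\N)[O:9]N`. In the reactant, N2 joins C8 to C1. C1 carries a methyl group and O9, and O9 carries an amino group. C8 carries an amino group and an imine nitrogen with its hydrogen. One bond forms and two break: C8-O9 forms, while C8-N2 and C1-O9 break. C1-N2 is drawn double in the reactant and triple in `C[C:1]#[N:2]`. The other product is `[H]/N=[C:8](\N)[O:9]N`, in which O9 sits on C8 and still bears its amino group. The methyl group stays on C1, and both amino groups stay on their atoms. At the transition state the reacting atoms C1, N2, C8 and O9 form a ring of four atoms.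

The forecaster pictured a four-centre fragmentation in which O9 would swing toward C8 as C8-N2 gave way. It reasoned that such a transfer would be costly because the new C8-O9 bond would have to form with poor orbital overlap. The forecaster expected several features to soften this cost. The forecaster thought that C8 would act as a stabilised, cation-like centre able to tolerate a partly ionic transition state. The forecaster argued that the amino group on O9 would raise its nucleophilicity toward C8 and would make it a good leaving group from C1. The forecaster judged that forming the nitrile triple bond would supply a large driving force. It reasoned that the methyl group on C1 would offer little resistance. The forecaster concluded that the barrier would lie beneath that of an unassisted four-centre shift. Bond breaking and bond making should be balanced, and the forecaster concluded that the transition state would be central. The forecaster expected C1-O9 to stretch the more of the two breaking bonds, because it thought that bond weak and the nitrile already forming. The forecaster expected C8-N2 to stretch less, because it judged that carbon-nitrogen bond to be the stronger.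

In the calculation that follows, unless something else is named, an energy here is an electronic energy at ωB97M-V/def2-TZVP on geometries from B3LYP-D3(BJ)/def2-SVP in the gas phase, and a barrier is counted from the minimum at the reactant end of the path. For this fragmentation the calculation gives a 65.8 kcal/mol barrier in electronic energy above the minimum at the reactant end of the path at ωB97M-V/def2-TZVP//B3LYP-D3(BJ)/def2-SVP in the gas phase. The blind forecast of 36.0 kcal/mol for the barrier in electronic energy above the minimum at the reactant end of the path at ωB97M-V/def2-TZVP//B3LYP-D3(BJ)/def2-SVP in the gas phase came out 29.8 kcal/mol too low. The energy balance of the step is a -5.0 kcal/mol reaction energy in electronic energy between the minima at the two ends of the path at ωB97M-V/def2-TZVP//B3LYP-D3(BJ)/def2-SVP in the gas phase.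

The geometry comes next. The optimised reactant has a C8-N2 distance of 1.41 Å at the reactant end of the path, and the saddle point has a C8-N2 distance of 1.96 Å at the transition state. The forecast of 1.65 Å for C8-N2 came out 0.31 Å too short. The other breaking bond appears in the reactant as a C1-O9 distance of 1.37 Å at the reactant end of the path and at the saddle point as a C1-O9 distance of 1.70 Å at the transition state. The forecast of 1.95 Å for C1-O9 came out 0.25 Å too long. The new bond appears at the saddle point as a C8-O9 distance of 1.74 Å, and the path ends with a C8-O9 distance of 1.37 Å at the product end of the path.

How far have the bonds come at this point? Here the charges are IAO charges and the bond orders are of Wiberg's kind, in the IAO basis, at B3LYP-D3(BJ)/def2-SVP. The saddle point carries a bond order of 0.51 for C8-O9 at the transition state, a bond order of 0.37 for C8-N2 and a bond order of 0.51 for C1-O9. The bond order of C1-O9 at the transition state, 0.51, is larger than that of C8-N2, 0.37. The bond between the nitrile atoms has a bond order of 2.27 for C1-N2 at the transition state. Among the charges, the reactant end has C1 with a charge of 0.41 e at the reactant end of the path, and the saddle point has C1 with a charge of 0.27 e at the transition state. For the oxygen, the reactant end has O9 with a charge of -0.33 e at the reactant end of the path, and the saddle point has O9 with a charge of -0.28 e at the transition state. C8-O9 has made 50% of its change in bond order, C8-N2 has made 65% of its change in bond order, and C1-O9 has made 49% of its change in bond order. On average the three forming and breaking bonds stand at 55% of their change in bond order, and the calculation gives a synchronicity of 0.91 at the transition state. Along the path the bonds change in one stage. On the position of the saddle point, the blind forecast that the transition state would be central holds: the saddle point is central.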